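Which bonds change in `[N-:2]=[N+:8]=[O:7].COCC[C:5]#[CH:9]>>COCC[c:5]1[n:2][n:8][o:7][cH:9]1`, and how high is the barrier of this step?

The ring in which the bonds change holds five reacting atoms at the saddle point: N2, N8, O7, C9 and C5. As drawn, from left to right, this step is a 1,3-dipolar cycloaddition of nitrous oxide to an alkyne. The molecule `[N-:2]=[N+:8]=[O:7]` is an open chain of three atoms, drawn with the double bonds N8-N2 and O7-N8, a formal negative charge on N2 and a formal positive charge on N8. The alkyne `[CH:9]#[C:5]CCOC` has the triple bond C9-C5 at the end of the molecule: C9 bears a hydrogen, and C5 bears a two-carbon chain that ends in a methoxy group. Two bonds form: O7-C9 joins the oxygen end of the three-atom chain to the hydrogen-bearing carbon, and N2-C5 joins its nitrogen end to the carbon with the side chain. The product `COCC[c:5]1[cH:9][o:7][n:8][n:2]1` is a neutral five-membered ring: C9 now bears O7 and its hydrogen, and C5 bears N2 and the side chain.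

The two barriers are taken from the separated molecules; one level serves throughout, B3LYP-D3(BJ)/def2-SVP, for geometries and harmonic frequencies too; free energies are for ideal gases at 1 atm each, 298.15 K; in this class two molecules meet at the saddle point. To the electronic barrier are added the changes in zero-point energy and thermal enthalpy and the entropy term, which is minus the temperature times the change in entropy. This step shows 24.4 kcal/mol as electronic barrier and 35.3 kcal/mol in free energy, hence a correction of +10.9 kcal/mol. At the saddle point the two partners travel and tumble as one body; the free motion that is lost shows in the entropy term, +10.8 kcal/mol by itself. The corrections of 119 counted steps of the class have a median of +11.0 kcal/mol; four fifths lie from +10.5 kcal/mol to +12.3 kcal/mol; the step told here lies inside that range. With 11.0 kcal/mol added, the electronic barrier met the barrier in free energy within 1.3 kcal/mol in at least four of five counted steps; the same serves for a further step of the class. This step's own sum, 35.4 kcal/mol, misses the computed 35.3 kcal/mol by 0.1 kcal/mol: inside the margin.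

How often such an estimate holds was counted on some computed cases of the class; for further cases it may hold less often.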